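Colleagues, let us put on the board the only thing the forecaster had in front of it, the structures: `CC(C)Cc1ccc[c:8]([N:6]=[N+:3]=[N-:9])[n:4]1>>CC(C)Cc1ccc[c:8]2[n:6][n:3][n:9][n:4]12`

The step drawn here, read from left to right, is an azide-tetrazole ring closure.

The forecaster pictured the terminal azide nitrogen N9 bending round toward the ring nitrogen N4. We can check the connections as drawn. The chain N6, N3, N9 hangs from C8, and C8 stands next to N4 in the six-membered ring. The isobutyl group sits on the other carbon next to N4. N4-N9 forms, so a five-membered ring closes onto the six-membered one.

Let us follow the reasoning from there, unhurried. The forecaster reasoned that the lone pair on N4 would act as the nucleophile. It argued that the donor strength of that nitrogen would set the height of the barrier. The forecaster assumed that turning about C8-N6 would cost little energy. It expected the bending of the nearly linear azide to be the main cost. The forecaster mistook the isobutyl group, which sits on a carbon bonded directly to N4, for one remote from the reacting atoms, and so judged that it would not matter. The forecaster guessed a figure for the barrier from that picture. It expected the forming bond to be still long at the saddle point, with the gap between N9 and N4 partly closed. The forecaster guessed a length for N4-N9 from that gap. The forecaster concluded that the transition state should be central.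

Now we turn to the calculation, and we start by fixing our terms. Unless something else is named, barriers are counted from the minimum at the reactant end of the path and given in electronic energy, in the gas phase, at ωB97M-V/def2-TZVP//B3LYP-D3(BJ)/def2-SVP.

How high is the climb? The calculation gives a 19.2 kcal/mol barrier at ωB97M-V/def2-TZVP//B3LYP-D3(BJ)/def2-SVP in the gas phase, in electronic energy, above the minimum at the reactant end of the path. The blind forecast of 22.0 kcal/mol for the barrier in electronic energy above the minimum at the reactant end of the path at ωB97M-V/def2-TZVP//B3LYP-D3(BJ)/def2-SVP in the gas phase was 2.8 kcal/mol too high.

Over the whole step we have a reaction energy of -6.0 kcal/mol at ωB97M-V/def2-TZVP//B3LYP-D3(BJ)/def2-SVP in the gas phase, in electronic energy, between the minima at the two ends of the path.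

How far apart are the two nitrogens at the top? The optimised structure has an N4-N9 distance of 2.01 Å at the transition state. For that distance, the forecast of 2.05 Å for N4-N9 was 0.04 Å too long, which counts as a hit. The new ring bond then stands at an N4-N9 distance of 1.36 Å at the product end of the path.

Next we look at the electrons, and again we fix our terms. Bond orders are Wiberg bond orders in the IAO basis and charges are IAO charges, at B3LYP-D3(BJ)/def2-SVP.

Let us write the three bonds side by side on the board. The transition state carries an N4-N9 bond order of 0.43 at the transition state, along with a C8-N6 bond order of 1.16 and an N3-N9 bond order of 2.09.

We take the charges atom by atom. On the ring side we find N4 with a charge of -0.33 e at the reactant end of the path and N4 with a charge of -0.20 e at the transition state. At the azide terminus we find N9 with a charge of -0.14 e at the reactant end of the path and N9 with a charge of -0.09 e at the transition state.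

How far has the new bond come? N4-N9 stands at 35% of its change in bond order. Along the path the bonds change in one stage. As to where the saddle point sits, the blind forecast that the transition state would be central does not hold: the saddle point is early.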